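In the rearrangement `C[Si](C)(C)[C:8](=[CH2:1])/[CH:6]=[CH:9]\[CH3:4]>>C[Si](C)(C)/[C:8]([CH3:1])=[CH:6]/[CH:9]=[CH2:4]`, the trimethylsilyl group sits on C8, one carbon of the C8-C1 double bond. C1, the other carbon of that bond, is a methylene end with two hydrogens and no substituent. C8 is joined to C6, C6 is double-bonded to C9, and C9 carries C4, a methyl group, one of whose three hydrogens is named H4. C6 and C9 each bear one hydrogen and nothing else. The five carbons C1, C8, C6, C9 and C4 thus make up one chain, with the silyl group as its single branch. As drawn, C8 and C4 stand on the same side of the C9-C6 double bond.

The two ends of this chain are the atoms that matter for the hydrogen: C4 holds H4 in the reactant, and C1 holds it in the product. H4-C4 breaks and H4-C1 forms, and these are the one bond that breaks and the one bond that forms. The methyl group at C4 becomes a methylene end, while the methylene end at C1 becomes a methyl group on C8. The double bonds move along the chain: C4-C9 rises to a double bond, C6-C8 rises to a double bond, C9-C6 drops to a single bond and C8-C1 drops to a single bond. The product is again a conjugated diene. The silyl group stays on C8, and no bond to silicon forms or breaks. In the reactant C8 is double-bonded to C1, and in the product it is double-bonded to C6, with the silyl group and C9 on opposite sides of that bond. What the drawn structures leave open is the height of the saddle point between these two dienes.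

Each number in a solvent rests on single points at the gas-phase geometries, in electronic energy at B3LYP-D3(BJ)/def2-SVP, and is set against the gas phase; the barrier is counted from the minimum at the reactant end of the path; up to 0.5 kcal/mol counts as about the same. For the passage of H4 from C4 to C1, the calculation gives a barrier of 32.5 kcal/mol in the gas phase. For acetonitrile, the conductor-like model lowers the barrier by 0.2 kcal/mol; SMD lowers it by 0.3 kcal/mol: both count as about the same as in the gas phase. For toluene, the conductor-like model lowers the barrier by 0.1 kcal/mol; SMD lowers it by 0.1 kcal/mol: both count as about the same as in the gas phase. Acetonitrile and toluene leave the barrier about where the other does, 0.1 kcal/mol apart, both in the conductor-like model. The charges are IAO charges. The named atoms are the chain carbons C1, C8, C6, C9 and C4 and the hydrogen H4, and at them H4-C1 forms, H4-C4 breaks, C4-C9 rises to a double bond, C6-C8 rises to a double bond, C9-C6 drops to a single bond and C8-C1 drops to a single bond. The named atoms bear about as much charge, whatever its sign, at the transition state as at the reactant end of the path. Take 100 steps computed alike whose named atoms bear about as much charge, signs aside, at the transition state: acetonitrile in the conductor-like model lowers the barrier in 48 of them, leaves it about the same in 35 and raises it in 17; this step is among the 35 with about the same barrier; in SMD acetonitrile leaves this step's barrier about the same.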